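Question: for the step `CO[C:2]([CH:6]=[CH2:8])=[CH2:1].O=C1C=CC(=O)[CH:4]=[C:9]1Cl>>CO[C:2]1=[CH:6][CH2:8][C@@:9]2(Cl)C(=O)C=CC(=O)[C@H:4]2[CH2:1]1`, how high is the barrier and what does the transition state look like?

The forecaster could see these structures, the bonds that change, the level and the medium; it could see no number of the calculation. As drawn, from left to right, this step is a Diels-Alder reaction. Partner A is `[CH2:8]=[CH:6][C:2](=[CH2:1])OC`, which bears C1, C2, C6 and C8, and partner B is `O=C1C=CC(=O)[C:9](Cl)=[CH:4]1`, which bears C4 and C9.

Start with what the drawing shows. Partner A is an open chain of four carbons, with C1 and C8 as its two methylene ends, C6 carrying one hydrogen and C2 carrying the methoxy group. Its double bonds are C2-C1 and C8-C6. Partner B is a ring of six carbons with two carbonyl groups. C9 carries the chlorine, C4 carries a hydrogen, and each of these two carbons is joined to a carbonyl carbon. Two bonds form, C8-C9 and C1-C4, and they close a new ring of six atoms that holds C1, C2, C6, C8, C9 and C4. C6-C2 rises to a double bond. C8-C6 drops to a single bond, as do C2-C1 and C9-C4.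

The forecaster reasoned that the methoxy group would push electron density toward C1. It expected C4 to be the most electrophilic site of partner B, since the chlorine on C9 and the adjacent carbonyl should polarize that bond. The forecaster concluded that C1-C4 should be well advanced at the transition state. It also expected C8-C9 to lag and stay long, since that bond would close onto a carbon that would become quaternary and carry a chlorine. The forecaster judged that the electronic barrier should be modest, since partner B should be strongly activated and partner A should be electron rich. It expected a free energy penalty for bringing two molecules together to come on top of that. The forecaster judged the transition state to be central overall, with partner A only partly flattened and the ring of partner B only partly pyramidalized.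

Now the answer from the calculation. The path taken up here is the exo one. The calculation locates a transition state with a single imaginary frequency of 495i cm-1, and the path has a single stage.

Begin with the two forming bonds. The optimised structure has C1-C4 at 2.00 Å at the transition state. The forecast of 2.05 Å for C1-C4 proved 0.05 Å too long, which counts as a hit. The other forming bond comes out as C8-C9 at 2.52 Å. The forecast of 2.78 Å for C8-C9 proved 0.26 Å too long. For scale, the two new bonds finish as C1-C4 at 1.55 Å at the product end of the path and C8-C9 at 1.52 Å.

Lengths alone leave open how far each bond has come, and bond orders address that. Here the charges are IAO charges and the bond orders are of Wiberg's kind, in the IAO basis, at B3LYP-D3(BJ)/def2-SVP. On that scale the saddle point has C1-C4 with a bond order of 0.51 at the transition state and C8-C9 with a bond order of 0.22. Inside partner A the same structure shows C6-C2 with a bond order of 1.28, C8-C6 with a bond order of 1.60 and C2-C1 with a bond order of 1.31. Partner B contributes C9-C4 with a bond order of 1.33. Measured against the whole path, C1-C4 stands at 53% of its change in bond order, and C8-C9 stands at 22% of its change in bond order. On average the two forming bonds stand at 37% of their change in bond order. The blind forecast that the transition state would be central does not hold: this is an early transition state.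

Turning to the motion across the saddle point, C1-C4 makes up 83% of the stretching of the two forming bonds in the imaginary mode, and C8-C9 makes up 17% of the stretching of the two forming bonds in the imaginary mode. The structure has a synchronicity of 0.59 at the transition state. Along the path C1-C4 changes before C8-C9.

Next come the two partners and what passes between them. Of the two possible pairings of frontier orbitals, the gap from the HOMO of partner B to the LUMO of partner A at B3LYP-D3(BJ)/def2-SVP, 7.0 eV, is larger than the gap from the HOMO of partner A to the LUMO of partner B at B3LYP-D3(BJ)/def2-SVP, 2.2 eV. As for the charge between the molecules, partner A has given up 0.27 e of charge at the transition state, and partner B has taken up 0.27 e of charge at the transition state.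

That leaves the energies. For these, the level is ωB97M-V/def2-TZVP//B3LYP-D3(BJ)/def2-SVP in the gas phase, the energies are given in free energy (low modes after Grimme, 1 M) and a barrier is counted from the separated molecules, unless something else is named. The step as a whole has a reaction energy that comes to -28.5 kcal/mol in free energy (low modes after Grimme, 1 M) between the separate, relaxed molecules of the two sides at ωB97M-V/def2-TZVP//B3LYP-D3(BJ)/def2-SVP in the gas phase. The cost of reaching the saddle point splits into distortion of each partner and their interaction. The 20.6 kcal/mol of electronic energy to distort partner A, the 14.0 kcal/mol of electronic energy to distort partner B and the electronic interaction energy of -24.0 kcal/mol between them add up to the barrier of 10.6 kcal/mol in electronic energy above the separated molecules at B3LYP-D3(BJ)/def2-SVP in the gas phase. The step carries a barrier of 31.1 kcal/mol in free energy (low modes after Grimme, 1 M) above the separated molecules at ωB97M-V/def2-TZVP//B3LYP-D3(BJ)/def2-SVP in the gas phase. The blind forecast of 24.0 kcal/mol for the barrier in free energy (low modes after Grimme, 1 M) above the separated molecules at ωB97M-V/def2-TZVP//B3LYP-D3(BJ)/def2-SVP in the gas phase proved 7.1 kcal/mol too low.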